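`[Rh+2:2]<-1<-2<-3<-4(<-[cH]5[cH]4[cH-]1[cH]2[cH]35)([O:5]C(C(C)(C)C)=[O:3])<-[n:1]1c(Nc2ccc(CC)cc2)nccc1-c1c2c(nc[cH:6]1)cccc2`

Our organic partner is a quinoline whose nitrogen-bearing ring carries a pyrimidine on the carbon beside C6, and that pyrimidine sits on rhodium Rh2 through its nitrogen N1, with an amino link to a para-ethylphenyl ring on the carbon next to N1. Let us put the step on the board. `[Rh+2:2]<-1<-2<-3<-4(<-[cH]5[cH]4[cH-]1[cH]2[cH]35)([O:5]C(C(C)(C)C)=[O:3])<-[n:1]1c(Nc2ccc(CC)cc2)nccc1-c1c2c(nc[cH:6]1)cccc2>>[Rh+2:2]<-1<-2<-3<-45(<-[n:1]6c(ccnc6Nc6ccc(CC)cc6)-c6c7ccccc7nc[c:6]56)(<-[O:5]=C([OH:3])C(C)(C)C)<-[cH]5[cH]4[cH]1[cH-]2[cH]35` The step is a metalation of an aromatic carbon by rhodium, with the proton passed to a bound carboxylate. In the drawing Rh2-C6 and H6-O3 form while C6-H6 breaks. Both geometries and energies were obtained with a neural network potential, OrbMol v2. The ligands of Rh2 at the start include cyclopentadienyl and pivalate. At the start C6 touches Rh2, though no bond is drawn. The complex is a singly charged cation, treated without a counterion. The start is the form with one arm of the carboxylate free, and the cost of getting there from the chelate is not counted.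

A forecaster saw the kind of step, the drawing and a short note on the start, and no number. The forecaster reasoned that much of the cost of opening a site and bringing the C6-H6 bond to the metal had already been paid in the starting minimum, so the barrier should stay modest. It took the free oxygen O3 for a strong internal base, helped by the electron-releasing tert-butyl group and, it mistakenly thought, by the gas-phase cation (whose positive charge in fact weakens the base), and it judged H6 fairly acidic on the electron-poor, pyridine-like ring of the quinoline, with the bare cyclopentadienyl leaving the metal electrophilic and uncrowded. Its main penalty was turning both aromatic rings toward coplanarity to form the metallacycle, with the peri hydrogen of the quinoline pressing against the pyrimidine. For the product it weighed a strong metal-aryl bond and neutral pivalic acid held through its carbonyl oxygen, perhaps with a hydrogen bond, against a weaker ligand and remaining ring strain, and it settled on a step nearly thermoneutral, slightly downhill. It pictured a fairly central saddle point, somewhat late on metal-carbon bonding, with that bond nearly formed and C6-H6 well stretched.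

OrbMol v2 imitates ωB97M-V/def2-TZVPD, and a small network taught at this level on similar steps corrected the electronic energies. Zero-point energy is missing from the electronic energies, while a hydrogen moves in this step. Gas-phase electronic energy is meant, counted from the starting form. The path climbs to a saddle point 7.5 kcal/mol above the start. The path was traced from a single initial conformer. On the barrier the forecaster offered 11.0 kcal/mol, which is 3.5 kcal/mol too high. The step ends 9.0 kcal/mol below its start, leaving a return barrier of 16.5 kcal/mol. For end minus start the forecast stood at -1.0 kcal/mol, 8.0 kcal/mol too high.

Now we watch the atoms that move. Rh2-C6 comes to 2.17 Å at the top of the barrier, against 2.46 Å in the starting form and 2.02 Å in the final form. The guess for Rh2-C6 in the transition state, 2.21 Å, turned out 0.04 Å too long. C6-H6 is 1.09 Å in the starting form and 1.31 Å at the top of the barrier. The guess for C6-H6 in the transition structure, 1.35 Å, turned out 0.04 Å too long. Along the path of the proton, the angle C6-H6-O3 is 170° at the top of the barrier. The new metallacycle runs through Rh2, N1 and C6: the angle N1-Rh2-C6 is 77° at the top of the barrier and 78° in the final form. The carboxylate stays on the metal through O5: Rh2-O5 measures 2.07 Å at the top of the barrier, against 2.03 Å in the starting form and 2.14 Å in the final form. H6-O3 passes from 1.33 Å at the top of the barrier to 0.98 Å in the final form.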